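`C/[CH:5]=[N+:9](/C)[O-:4].C/[N:1]=[CH:7]/CC(F)(F)F`

The bonds we have to make are C5-C7 and O4-N1, and we write them up in the reaction as drawn: `C/[CH:5]=[N+:9](/C)[O-:4].C/[N:1]=[CH:7]/CC(F)(F)F>>C[C@@H:5]1[N:9](C)[O:4][N:1](C)[C@@H:7]1CC(F)(F)F`. Nothing on the board breaks outright: C5-N9 drops to a single bond, and C7-N1 drops to a single bond. The step drawn here, read from left to right, is a 1,3-dipolar cycloaddition of a nitrone to an imine. This way round is computed here as a rival to the other one; whether partners of these two kinds take it in an experiment is not said here.

Let us walk round the two partners at an unhurried pace. The nitrone `C/[CH:5]=[N+:9](/C)[O-:4]` has C5 carrying a methyl group and a hydrogen, double-bonded to N9; N9 carries a second methyl group and O4, with the formal plus charge on N9 and the formal minus charge on O4. The imine `C/[N:1]=[CH:7]/CC(F)(F)F` has a methyl group on N1, and N1 is double-bonded to C7, which carries a hydrogen and a methylene group bearing the trifluoromethyl group.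

Now we look at the other side of the arrow. The product `C[C@H:5]1[C@@H:7](CC(F)(F)F)[N:1](C)[O:4][N:9]1C` holds a five-membered ring with two carbons, two nitrogens and one oxygen. Reading round it by labels, we go C5, N9, O4, N1, C7 and back to C5. The formal charges are gone, and every ring bond is drawn single. N1 and N9 are now joined through O4. Both C5 and C7 are drawn as stereocentres. The shape we follow is endo: the methyl group on N1 points to the side of N9.

Now we turn to the path itself. The level is B3LYP-D3(BJ)/def2-SVP in the gas phase and the energies are given in electronic energy, unless something else is named; a barrier is counted from the complex of the two partners. By bond order is meant the Wiberg bond order in the IAO basis, by charge the IAO charge. We keep our eyes on two pairs of atoms, C5 with C7 and O4 with N1. 2% into the stretch of the path in which the bonds change, the electronic energy at B3LYP-D3(BJ)/def2-SVP in the gas phase stands at 15.7 kcal/mol above the complex of the two partners; C5-C7 is 2.59 Å long (bond order 0.06), O4-N1 is 2.60 Å long (0.04).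

Where does the transition state lie? The transition state comes at 52% of the stretch of the path in which the bonds change. How far have the bond changes come there? Judged by how far the bond changes have come at the transition state, 47% on average (under 40% early, over 60% late), the transition state is central; the per cent of the stretch says where it lies on the way, which is another measure. How high is the climb to it? The calculation gives a barrier of 31.7 kcal/mol in electronic energy above the complex of the two partners at B3LYP-D3(BJ)/def2-SVP in the gas phase. Beside it stands a barrier of 35.6 kcal/mol in electronic energy above the complex of the two partners at ωB97M-V/def2-TZVP//B3LYP-D3(BJ)/def2-SVP in the gas phase.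

We go on along the path with the same two pairs, C5 with C7 and O4 with N1. 97% into the stretch of the path in which the bonds change, the electronic energy at B3LYP-D3(BJ)/def2-SVP in the gas phase stands at 19.0 kcal/mol above the complex of the two partners; C5-C7 is 1.58 Å long (bond order 0.93), O4-N1 is 1.63 Å long (0.80). At 97% of that stretch the path is not yet at its end: the energy there lies 4.2 kcal/mol above the minimum at the product end of the path. The step has a reaction energy in electronic energy between the minima at the two ends of the path at B3LYP-D3(BJ)/def2-SVP in the gas phase that comes to 14.8 kcal/mol.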